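`O=[C:4]=[CH:7]F.c1csc([CH:5]=[O:2])c1`

Fluorine sits on C7, the terminal carbon of the ketene `O=[C:4]=[CH:7]F`, next to the central carbon C4. A thiophene ring sits on C5, the carbonyl carbon of the aldehyde `[O:2]=[CH:5]c1cccs1`, whose oxygen is O2. C7-C5 and C4-O2 are the two new bonds. The product `O=C1O[C@H](c2cccs2)[C@H]1F` holds a four-membered ring.

From these structures one would expect the fluorine to make C4 a better electrophile and to stabilise negative charge on the enolate-like fragment. The forecaster reasoned that the thiophene ring should raise the donor character of O2 and stabilise positive charge on C5. Both groups were expected to lower the barrier below that of the parent ketene with formaldehyde. The forecaster reasoned that two things should still work against the step: a zwitterionic transition state would enjoy no solvation, and the ring being closed would be small. For the overall energy, the forecaster reasoned that converting the ketene into an ester-type carbonyl should release a great deal of energy and that the new carbon-carbon bond should add to it. It expected the small ring and the lost conjugation between thiophene and the former carbonyl to take a good part of that back. The forecaster expected a clearly exothermic but moderate net value.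

Before any energy is quoted, a convention is needed: unless something else is named, an energy here is an electronic energy at ωB97M-V/def2-TZVP on geometries from B3LYP-D3(BJ)/def2-SVP in the gas phase, and a barrier is counted from the separated molecules. For the closure of the ring, the calculation finds a barrier of 9.9 kcal/mol in electronic energy above the separated molecules at ωB97M-V/def2-TZVP//B3LYP-D3(BJ)/def2-SVP in the gas phase. The blind forecast of 30.0 kcal/mol for the barrier in electronic energy above the separated molecules at ωB97M-V/def2-TZVP//B3LYP-D3(BJ)/def2-SVP in the gas phase came out 20.1 kcal/mol too high.

That figure belongs to one kind of energy among several. Zero-point energy is the energy of vibration that every molecule retains in its lowest vibrational state. With this term included, the saddle point stands at a barrier of 11.4 kcal/mol in electronic energy with zero-point energy above the separated molecules at ωB97M-V/def2-TZVP//B3LYP-D3(BJ)/def2-SVP in the gas phase. Enthalpy brings a barrier of 10.8 kcal/mol in enthalpy above the separated molecules at ωB97M-V/def2-TZVP//B3LYP-D3(BJ)/def2-SVP in the gas phase. The next kind is free energy, where the harmonic treatment gives a barrier of 23.2 kcal/mol in free energy (harmonic, 1 atm) above the separated molecules at ωB97M-V/def2-TZVP//B3LYP-D3(BJ)/def2-SVP in the gas phase. Treating the low modes after Grimme gives a barrier of 24.2 kcal/mol in free energy (low modes after Grimme, 1 atm) above the separated molecules at ωB97M-V/def2-TZVP//B3LYP-D3(BJ)/def2-SVP in the gas phase. The other standard state yields a barrier of 21.3 kcal/mol in free energy (harmonic, 1 M) above the separated molecules at ωB97M-V/def2-TZVP//B3LYP-D3(BJ)/def2-SVP in the gas phase. With both changes in place, the step shows a barrier of 22.3 kcal/mol in free energy (low modes after Grimme, 1 M) above the separated molecules at ωB97M-V/def2-TZVP//B3LYP-D3(BJ)/def2-SVP in the gas phase.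

The starting point of the count is a separate choice. Where the two partners have met as a complex, the calculation has a barrier of 16.0 kcal/mol in electronic energy above the complex of the two partners at ωB97M-V/def2-TZVP//B3LYP-D3(BJ)/def2-SVP in the gas phase. The free-energy counterpart is a barrier of 17.7 kcal/mol in free energy (low modes after Grimme, 1 M) above the complex of the two partners at ωB97M-V/def2-TZVP//B3LYP-D3(BJ)/def2-SVP in the gas phase.

For the two ends of the step, the computed result is a reaction energy in electronic energy between the separate, relaxed molecules of the two sides at ωB97M-V/def2-TZVP//B3LYP-D3(BJ)/def2-SVP in the gas phase that comes to -40.3 kcal/mol. The blind forecast of -26.0 kcal/mol for the reaction energy in electronic energy between the separate, relaxed molecules of the two sides at ωB97M-V/def2-TZVP//B3LYP-D3(BJ)/def2-SVP in the gas phase came out 14.3 kcal/mol too high.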